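The forecaster could see the structures and the bonds that change, but no number of the calculation. The step in question is `C[CH2:7][C@H:1](CC#N)[OH:8]>>C[CH2:7][C:1](CC#N)=[O:8].[H][H]`, which takes the alcohol `C[CH2:7][C@@H:1]([OH:8])CC#N` to the ketone `C[CH2:7][C:1](=[O:8])CC#N` and `[H][H]`. C1 carries the hydroxyl group, H1 and a methylene that ends in the cyano group. Its other neighbour, C7, is a methylene joined to a methyl group and carries H7. Three bonds break: O8-H8, C7-H7 and C1-H1. Two bonds form: H7-H8 and C7-H1. C1-O8 rises to a double bond. The reacting atoms form a ring of six atoms at the transition state.

The forecaster pictured H1 sliding from C1 onto C7 as H8 and H7 paired. The forecaster reasoned that orbital overlap in this ring would be poor. It expected the carbon-oxygen pi bond to develop only once the hydride had largely left C1. The forecaster judged the barrier from these two costs. It pictured H1 roughly midway between C1 and C7. The forecaster reasoned that the hydride transfer would run ahead of the pairing of H8 and H7, and that C7-H1 would be slightly shorter than C1-H1. The step was expected to be endothermic, and the carbonyl was expected to form before the energy peak. The forecaster concluded that the transition state would lie late along the path.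

At the carbon that receives H1, the optimised structure has C7-H1 at 1.77 Å at the transition state, set beside C7-H1 at 1.11 Å at the product end of the path. The blind forecast of 1.35 Å for C7-H1 at the transition state came out 0.42 Å too short. On the side of the carbon that gives H1 up, the calculation has C1-H1 at 1.17 Å, set beside C1-H1 at 1.10 Å at the reactant end of the path. The blind forecast of 1.40 Å for C1-H1 at the transition state came out 0.23 Å too long. Three of the remaining distances in the ring are H7-H8 at 0.87 Å, C7-H7 at 1.99 Å and O8-H8 at 1.60 Å.

Distances alone leave open how far each bond has come. As a measure of that, the bond orders are of Wiberg's kind, in the IAO basis and the charges are IAO charges, at B3LYP-D3(BJ)/def2-SVP. C7-H7 stands at 80% of its change in bond order at the transition state, and O8-H8 stands at 76% of its change in bond order. H7-H8 stands at 72% of its change in bond order. C7-H1 stands at 20% of its change in bond order, and C1-H1 stands at 25% of its change in bond order. The blind forecast that the hydride transfer would run ahead of the pairing of H8 and H7 does not hold: the pairing leads. The carbonyl bond shows a bond order of 1.25 for C1-O8. The several forming and breaking bonds have made 55% of their change in bond order on average, with a synchronicity of 0.71 at the transition state. The blind forecast that the transition state would be late does not hold: this is a central transition state.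

The two hydrogens that meet carry H8 with a charge of 0.33 e at the reactant end of the path and H7 with a charge of 0.11 e. Next come H8 with a charge of 0.09 e at the transition state and H7 with a charge of -0.09 e.

What remains is the energy of the step. Barriers are counted from the minimum at the reactant end of the path; unless something else is named they are given in electronic energy, in the gas phase, at ωB97M-V/def2-TZVP//B3LYP-D3(BJ)/def2-SVP. The overall change comes with a reaction energy of 20.9 kcal/mol in electronic energy between the minima at the two ends of the path at ωB97M-V/def2-TZVP//B3LYP-D3(BJ)/def2-SVP in the gas phase. On the way, the molecule has to cross a barrier in electronic energy above the minimum at the reactant end of the path at ωB97M-V/def2-TZVP//B3LYP-D3(BJ)/def2-SVP in the gas phase that comes to 99.6 kcal/mol. The blind forecast of 95.0 kcal/mol for the barrier in electronic energy above the minimum at the reactant end of the path at ωB97M-V/def2-TZVP//B3LYP-D3(BJ)/def2-SVP in the gas phase came out 4.6 kcal/mol too low.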